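I start with the drawing. `Fc1c(F)c(F)c([N:2]=[N+:1]=[N-:6])c(F)c1F.COC(=O)[C:3]#[N:7]>>COC(=O)[c:3]1[n:2](-c2c(F)c(F)c(F)c(F)c2F)[n:1][n:6][n:7]1` On the left stands an azide. Its chain runs N2, N1, N6. N2 is the inner end, and it carries a benzene ring with five fluorines on it. N1 sits next to N2 and bears the formal plus charge. N6 is the outer end and bears the formal minus charge. The other partner is a cyano compound. C3 is the carbon of the cyano group, triple-bonded to N7. C3 also carries an ester group, a methyl ester. On the right I see a five-membered ring of four nitrogens and one carbon. The fluorinated ring and the ester group both stay on it, on neighbouring ring atoms. Every atom on the left reappears on the right. I read off the new bonds. N2-C3 forms. N6-N7 forms. That makes two new bonds and closes the ring.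

The step drawn here, read from left to right, is a 1,3-dipolar cycloaddition of an organic azide to a cyano group.

I have three things to settle. They are the place of the transition state, the height of the barrier, and the progress of the bond changes at that place. Now I fix my terms. The setting, unless another is named: electronic energy, B3LYP-D3(BJ)/def2-SVP, the gas phase, with a barrier measured from the complex of the two partners. Also, the bond orders are of Wiberg's kind, in the IAO basis. Along the path the bonds change in one stage.

I look at the two gaps, N2 to C3 and N6 to N7. At 25% of the stretch of the path in which the bonds change, the electronic energy at B3LYP-D3(BJ)/def2-SVP in the gas phase is 21.2 kcal/mol above the complex of the two partners, with N2-C3 at 2.10 Å (bond order 0.21), N6-N7 at 2.26 Å (0.17).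

Then I go on to the top of the climb. Where does the transition state lie? The transition state is reached at 42% of the stretch of the path in which the bonds change. How high is it? The computed path has a barrier of 24.8 kcal/mol in electronic energy above the complex of the two partners at B3LYP-D3(BJ)/def2-SVP in the gas phase. Beside it stands a barrier of 26.3 kcal/mol in electronic energy above the complex of the two partners at ωB97M-V/def2-TZVP//B3LYP-D3(BJ)/def2-SVP in the gas phase. How far have the bond changes come there? Judged by how far the bond changes have come at the transition state, 30% on average (under 40% early, over 60% late), the transition state is early; the per cent of the stretch says where it lies on the way, which is another measure.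

I now pass the saddle and return to N2-C3 and N6-N7. At 76% of the stretch of the path in which the bonds change, the electronic energy at B3LYP-D3(BJ)/def2-SVP in the gas phase is 5.9 kcal/mol above the complex of the two partners, with N2-C3 at 1.51 Å (bond order 0.96), N6-N7 at 1.74 Å (0.87).

From the point at 76% of that stretch the energy has 28.8 kcal/mol yet to fall to the minimum at the product end of the path. The calculation gives a reaction energy that comes to -22.9 kcal/mol in electronic energy between the minima at the two ends of the path at B3LYP-D3(BJ)/def2-SVP in the gas phase.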